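In the step `FC(F)(F)c1cs[c:2]([N:9]=[N+:5]=[N-:7])[n:1]1>>FC(F)(F)c1cs[c:2]2[n:9][n:5][n:7][n:1]12`, the left side carries an azide group on C2 of a thiazole ring and a trifluoromethyl group on the ring carbon bonded to N1. The step drawn here, read from left to right, is an azide-tetrazole ring closure. The reactant, `[N-:7]=[N+:5]=[N:9][c:2]1[n:1]c(C(F)(F)F)cs1`, holds one five-membered ring, with a sulfur and a nitrogen in it. Its azide chain runs from N9, bonded to C2, through N5 to N7 at the free end, with a formal positive charge on N5 and a formal negative charge on N7. The product, `FC(F)(F)c1cs[c:2]2[n:9][n:5][n:7][n:1]12`, holds two five-membered rings fused along one shared bond, and it has no formal charges. The two structures are isomers. The new bond is N1-N7, which closes the second ring from C2, N9, N5, N7 and N1. One bond forms in the drawing, and none breaks. C2-N1, a double bond in the ring of the reactant, drops to a single bond and becomes the shared bond of the fused pair. C2-N9 rises to a double bond, and N5-N9 drops to a single bond. In the new ring, the four nitrogens N9, N5, N7 and N1 stand in an unbroken row, and C2 is its sole carbon. For both reaction energies the reactant side's energy is taken off the product side's: a difference between the reactant and the product, each at its lowest located minimum; everything here is at B3LYP-D3(BJ)/def2-SVP in the gas phase, the geometries and harmonic frequencies too; in this class one molecule becomes another. This step has an electronic reaction energy of 10.6 kcal/mol; with zero-point energy it stands at 11.6 kcal/mol: a correction of +1.0 kcal/mol. Zero-point energy is what vibrations hold even at absolute zero; as many molecules leave as entered, and what changes is how stiff the vibrations are. For the 14,077 computed steps of whatever class in which one molecule becomes another, the largest with 26 non-hydrogen atoms, around a median of 0.0 kcal/mol, four in five of the corrections lie from -0.9 kcal/mol to +1.8 kcal/mol; for any such step of a class not counted here the electronic reaction energy stands as the estimate; margin 1.8 kcal/mol. Within the class, over 401 counted steps, the correction has its median at +1.0 kcal/mol; +0.9 kcal/mol to +1.7 kcal/mol holds four of five; this step's own correction lies inside that range. The reaction energy with zero-point energy of a further step of this class is estimated by its electronic reaction energy plus 1.0 kcal/mol, the margin being 0.7 kcal/mol, that range's farthest reach from its median; a margin here is on the correction alone, not on the reaction energy's own accuracy. This step by the coarser rule: 10.6 kcal/mol unchanged, against 11.6 kcal/mol from the calculation, a gap of 1.0 kcal/mol, inside that rule's margin of 1.8 kcal/mol. The class's rule on this step: 10.6 kcal/mol plus 1.0 kcal/mol gives 11.6 kcal/mol, which is the computed value to the tenth; the nearer estimate is the class's.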